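How high is the barrier for splitting this ring, `C[C:3]1(C)[C:2](=O)[O:1][C@H:5]1C(=O)C(F)(F)F>>C[C:3](C)=[C:2]=O.O=C(C(F)(F)F)[CH:5]=[O:1]`?

Start with the bonds. C3-C5 and O1-C2 have to break, and no bond has to form between atoms that were apart. Now read the ring as drawn. It has four atoms, in the order O1, C2, C3, C5, and back to O1. Walk round it and you meet four edges: O1-C2, C3-C2, C3-C5 and C5-O1. The two that break stand opposite each other, so the ring comes apart into two fragments with two ring atoms each. The other two edges, C3-C2 and C5-O1, stay, and each of them rises to a double bond.

Take the fragments one at a time. C2 carries a carbonyl oxygen in the ring, and it keeps that oxygen. C3 carries two methyl groups and keeps them as well. With O1-C2 and C3-C5 gone, C2 ends with a double bond to its oxygen and a double bond to C3. That arrangement is a ketene, one of the two products.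

C5 carries a hydrogen and the trifluoroacetyl group. O1 is the ring oxygen, bonded to C2 and C5 as drawn. In the other product, O1 is bonded to C5 alone, by a double bond, and C5 keeps its hydrogen and the trifluoroacetyl group. That carbon is an aldehyde carbon, next to the ketone carbon of the trifluoroacetyl group. C5 is also the one stereocentre of the reactant as drawn, and neither product has one.

No atom on either side bears a formal charge. Both breaks belong to the same step: one saddle point lies between the ring and the two products, and its height is the question.

No structure was relaxed in a solvent: each number there rests on single points at the gas-phase geometries and is set against the gas phase; energies are electronic, at B3LYP-D3(BJ)/def2-SVP, the barrier counted from the minimum at the reactant end of the path; 0.5 kcal/mol or less counts as about the same. The calculation finds a barrier of 56.2 kcal/mol in the gas phase for this cleavage of the ring. The conductor-like model raises the barrier by 0.5 kcal/mol in acetonitrile and raises it by 0.3 kcal/mol in toluene: both count as about the same as in the gas phase. SMD raises the barrier by 0.8 kcal/mol in acetonitrile and raises it by 0.4 kcal/mol in toluene: the second counts as about the same as in the gas phase. Which of the two continuum models is used, the conductor-like one or SMD, moves the barrier by no more than 0.5 kcal/mol for either solvent. By charge is meant the IAO charge. The labelled atoms are the four ring atoms as drawn, O1, C2, C3 and C5, and at them C3-C5 and O1-C2 break and C3-C2 and C5-O1 each rise to a double bond. The labelled atoms bear 0.29 e more charge, whatever its sign, at the transition state than at the reactant end of the path. In every 100 steps computed alike whose labelled atoms bear over 0.10 e more charge, signs aside, at the transition state, acetonitrile in the conductor-like model lowers the barrier in 64, raises it in 15 and leaves it about the same in 21: this step belongs to the 21 with about the same barrier; in SMD acetonitrile raises this step's barrier.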